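The bonds to be made and broken stand in the labels of `c1cccc(c1)CNC(=O)NCc1cc(cc([c:3]1[O-:8])C(C)(C)C)C(C)(C)C.C[CH2:2][Br:9]>>C(c1cc(CNC(=O)NCc2ccccc2)[c:3]([O:8][CH2:2]C)c(C(C)(C)C)c1)(C)(C)C.[Br-:9]`: O8-C2 forms and C2-Br9 breaks. In the substrate O8 carries the formal negative charge and is bonded to the ring carbon C3. In the bromoethane C2 carries Br9. In the products O8 bears the ethyl group and Br9 is a bromide ion.

The step is an SN2 attack on an alkyl halide by an aryloxide.

How high is the barrier of this step? And is that height one number, or does it change with the kind of energy and with the zero of the count? Every number below belongs to one and the same saddle point.

To begin with the height itself: the scale is gas-phase electronic energy, from the separate molecules, save where noted. Behind both geometries and energies stands the neural network potential OrbMol v2. On this footing the step has a barrier of 6.8 kcal/mol above the isolated molecules, in electronic energy. The path was traced from a single initial conformer.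

What becomes of that height in free energy? The treatment of low modes after Grimme gives each vibration an entropy between that of a harmonic oscillator and that of a free rotor, closer to the rotor the softer the vibration, while zero-point energy and enthalpy stay harmonic. With that treatment this step has a barrier of 19.3 kcal/mol above the separated molecules, in free energy (low modes treated after Grimme, 298 K, 1 atm). In free energy, the barrier counted from the isolated molecules is 12.5 kcal/mol higher than in electronic energy.

And what if the count opens at the pair that the two partners form, with the isolated molecules left aside? Here the step has a barrier of 17.4 kcal/mol above the two partners' complex, in electronic energy. From the partners' complex the electronic barrier is 10.6 kcal/mol higher than from the separated molecules. Taking the other kind of energy again, the step has a barrier of 17.8 kcal/mol above the complex of both partners, in free energy. The potential imitates ωB97M-V in def2-TZVPD.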